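Start with the drawing, `[CH:9]#[N+:8][CH2-:6].CC(C)O[CH:3]=[C:7](C)C>>CC(C)O[C@H:3]1[CH:9]=[N:8][CH2:6][C:7]1(C)C`, and the groups on the reacting atoms. C3 carries one hydrogen and the isopropoxy oxygen. Its double-bond neighbour C7 carries two methyl groups and no hydrogen. In the other molecule, C6 is a methylene end with a formal negative charge, N8 in the middle has a formal positive charge, and C9 at the other end has one hydrogen and a triple bond to N8.

The step drawn here, read from left to right, is a 1,3-dipolar cycloaddition of a nitrile ylide to an alkene. Partner A is `[CH:9]#[N+:8][CH2-:6]`, which bears C6, N8 and C9, and partner B is `C[C:7](C)=[CH:3]OC(C)C`, which bears C3 and C7. The step has to form two bonds, C9-C3 and C6-C7. In the same step C3-C7 drops to a single bond and N8-C9 drops from a triple to a double bond. The drawn product is a five-membered ring with one nitrogen in it.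

What can be guessed from these drawings alone? The forecaster reasoned that the isopropoxy group should place the largest nucleophilic character on C7. It reasoned that C6 should be the nucleophilic end of the dipole and C9 the electrophilic end, a premise that is probably mistaken, since the nucleophilic end of a simple nitrile ylide is usually the nitrile carbon, here C9. On that premise the forecaster judged C6-C7 a mismatch of two nucleophilic ends, and it reasoned that the two methyl groups should add to the cost of that bond. The hydrogens on C9 and C3 should allow close approach at that end. The forecaster expected C9-C3 to be the shorter bond at the transition state and further along, and it expected C6-C7 to trail behind. The forecaster thought the reactive ylide and the electron-rich alkene should hold the barrier down, and that the supposed mismatch should raise it somewhat.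

On to the calculation. The path runs in one stage. How far apart are the reacting carbons at the top of the path? The optimised structure has 2.55 Å for C9-C3 and 2.28 Å for C6-C7 at the transition state. The forecast of 2.15 Å for C9-C3 turned out 0.40 Å too short. The forecast of 2.50 Å for C6-C7 turned out 0.22 Å too long. In the finished ring the calculation has C9-C3 measuring 1.52 Å at the product end of the path and C6-C7 measuring 1.55 Å.

How far has each bond come by then? The charges are IAO charges and the bond orders are of Wiberg's kind, in the IAO basis, at B3LYP-D3(BJ)/def2-SVP. The saddle point carries C9-C3 with a bond order of 0.24 at the transition state and C6-C7 with a bond order of 0.30. The neighbouring bonds in the two partners show C3-C7 with a bond order of 1.51 and N8-C6 with a bond order of 1.43. C9-C3 stands at 24% of its change in bond order, and C6-C7 stands at 31% of its change in bond order. The two forming bonds have made 28% of their change in bond order on average. The transition state is early. The blind forecast that C9-C3 would be further along than C6-C7 at the transition state has the numbers leaning against it: they put C6-C7 ahead, though not by enough on every measure for a firm call.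

Which way round do the frontier orbitals line up? The gap from the HOMO of partner B to the LUMO of partner A at B3LYP-D3(BJ)/def2-SVP, 5.2 eV, is smaller than the gap from the HOMO of partner A to the LUMO of partner B at B3LYP-D3(BJ)/def2-SVP, 6.8 eV.

Now the height of the climb. Unless something else is named, barriers are counted from the complex of the two partners and given in electronic energy, in the gas phase, at ωB97M-V/def2-TZVP//B3LYP-D3(BJ)/def2-SVP. The calculation gives a barrier of 17.3 kcal/mol at ωB97M-V/def2-TZVP//B3LYP-D3(BJ)/def2-SVP in the gas phase, in electronic energy, above the complex of the two partners. The blind forecast of 13.0 kcal/mol for the barrier in electronic energy above the complex of the two partners at ωB97M-V/def2-TZVP//B3LYP-D3(BJ)/def2-SVP in the gas phase turned out 4.3 kcal/mol too low.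

What does it cost to bend each partner into shape? The electronic distortion energy of partner A at B3LYP-D3(BJ)/def2-SVP in the gas phase, 15.4 kcal/mol, is larger than that of partner B, 8.8 kcal/mol. Against these costs stands an electronic interaction energy of -15.2 kcal/mol between the two distorted partners at the transition state at B3LYP-D3(BJ)/def2-SVP in the gas phase. The 15.4 kcal/mol of electronic energy to distort partner A, the 8.8 kcal/mol of electronic energy to distort partner B and the electronic interaction energy of -15.2 kcal/mol between them add up to the barrier of 9.0 kcal/mol in electronic energy above the separated molecules at B3LYP-D3(BJ)/def2-SVP in the gas phase.

Where does the step end? The ring closes with a reaction energy of -65.3 kcal/mol at ωB97M-V/def2-TZVP//B3LYP-D3(BJ)/def2-SVP in the gas phase, in electronic energy, between the minima at the two ends of the path.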